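What sits on the reacting atoms? Read it off the step as drawn, `COC(=O)[C:1]([C:5](C1CCCC1)=[CH2:3])=[N+:2]=[N-:9]>>COC(=O)[C:1]1=[C:5](C2CCCC2)[CH2:3][N:9]=[N:2]1`. The ester group sits on C1, the cyclopentyl ring sits on C5, and C3 is an unsubstituted methylene end. The step drawn here, read from left to right, is a 1,5-electrocyclisation of a vinyldiazo compound to a 3H-pyrazole.

What is the molecule on the left? It is a diazo compound: the diazo unit runs from C1 through N2, which carries the positive charge, to N9, which carries the negative one, and C1 is joined to C5, which holds a double bond to C3. What is the molecule on the right? It is a neutral ring compound, with no formal charges left. Count its new ring and you find five atoms, three carbons and two nitrogens. Which bond is new? C3-N9 forms, and it joins the terminal nitrogen to the methylene end, so that the ring runs from C1 to C5, C3, N9, N2 and back to C1. Which bond is gone? None is: every pair of atoms linked on the left stays linked on the right. What changes besides is where the double bonds stand. C3-C5 drops to a single bond, and so does C1-N2. C5-C1 rises to a double bond inside the ring.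

Both reaction energies are differences between the reactant and the product, each at its lowest located minimum, product side less reactant side; throughout this class one molecule becomes another; energies, geometries and harmonic frequencies alike come from B3LYP-D3(BJ)/def2-SVP, gas phase; each species counts as an ideal gas at 1 atm, 298.15 K. A correction of +0.5 kcal/mol leads from this step's reaction energy of -5.2 kcal/mol in electronic energy to -4.7 kcal/mol in free energy. +0.2 kcal/mol is the entropy term by itself: with the count of molecules unchanged, translation carries over and rotation nearly so; the remaining +0.3 kcal/mol of the correction comes from zero-point energy and thermal enthalpy. Class aside, over 14,077 computed steps in which one molecule becomes another, none larger than 26 non-hydrogen atoms, around a median of 0.0 kcal/mol, four in five of the corrections lie from -1.7 kcal/mol to +2.8 kcal/mol; without a class to go by, the estimate is the electronic reaction energy itself, give or take 2.8 kcal/mol. For the 97 steps counted in this class alone the correction has a median of +1.8 kcal/mol and spans +1.0 kcal/mol to +2.4 kcal/mol in four cases of five; the step told here stands under that range. With the class known, add 1.8 kcal/mol to a further step's electronic reaction energy to get the one in free energy, with a margin of 0.8 kcal/mol (how far that range reaches from its median); the margins told here describe the correction's spread, not the reaction energy's accuracy. Worked on this step, the rule by the count of molecules keeps -5.2 kcal/mol; computed: -4.7 kcal/mol; 0.5 kcal/mol apart, inside the count's margin of 2.8 kcal/mol. With the class known, -5.2 kcal/mol plus 1.8 kcal/mol comes to -3.4 kcal/mol, which leaves 1.3 kcal/mol to the computed -4.7 kcal/mol, outside the class's margin of 0.8 kcal/mol; of the two the rule by the count of molecules lands nearer.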